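Two groups stand on the ring carbons of the reaction as drawn, `CCO[C:9]1=[CH:1][C:4](=O)[C@H:6]1C#N>>CCO/[C:9]([CH:1]=[C:4]=O)=[CH:6]/C#N`: an ethoxy group on C9 and a cyano group on C6. The step drawn here, read from left to right, is an electrocyclic ring opening of a cyclobutenone to a vinylketene. The reactant, `CCO[C:9]1=[CH:1][C:4](=O)[C@H:6]1C#N`, is a four-membered carbocycle of C9, C1, C4 and C6. C9 is doubly bonded to C1, which bears one hydrogen. C4 is the ring carbonyl carbon, bonded to C1 and C6. C6 is the stereocentre of the ring and also bears a hydrogen. One bond breaks, C4-C6, the link between the carbonyl carbon and the carbon that holds the cyano group. C4-C1 rises to a double bond, C9-C6 rises to a double bond, and C1-C9 drops to a single bond. The product, `CCO/[C:9]([CH:1]=[C:4]=O)=[CH:6]/C#N`, is open-chain: C4 is now the central carbon of a ketene, bearing its oxygen and C1, and C6 is now an alkene carbon. Barriers from the minimum at the reactant end of the path, in electronic energy, in the gas phase, on geometries optimised at B3LYP-D3(BJ)/def2-SVP. This step's barrier is 19.3 kcal/mol at B3LYP/def2-SVP and 18.4 kcal/mol at B3LYP-D3(BJ)/def2-SVP: it moves by -0.9 kcal/mol. Its class, 96 steps computed alike, has a median of -0.6 kcal/mol for that change, with eight of ten from -1.0 kcal/mol to -0.3 kcal/mol: this step lies inside that span. Take the barrier at B3LYP/def2-SVP of a next step computed alike and add the median of its class; the barrier at B3LYP-D3(BJ)/def2-SVP should lie within 0.4 kcal/mol of that: eight of ten or more of the counted steps lay inside. With nothing added this step's barriers at B3LYP/def2-SVP and at B3LYP-D3(BJ)/def2-SVP lie 0.9 kcal/mol apart; the sum with the median, 18.7 kcal/mol, is 0.3 kcal/mol off, within the allowance. This step is one of the 96 steps counted.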